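`C[S:1]C.CC(C)[C:4](=[O:7])[O:3][OH:9]`

Let us begin with what is on the board. S1 carries two methyl groups. O9 sits on O3 and carries H9, O3 sits on C4, and C4 bears a doubly bonded O7 and an isopropyl group. Written out with its labels, the step is `C[S:1]C.CC(C)[C:4](=[O:7])[O:3][OH:9]>>C[S:1](C)=[O:9].CC(C)[C:4]([OH:7])=[O:3]`. The step drawn here, read from left to right, is an oxidation of a sulfide or thiophene at sulfur by a peracid. Reading across the arrow, S1-O9 and H9-O7 form, while O9-H9 and O9-O3 break. In the drawn products O9 stands on S1 and the former H9 stands on O7. On the acid side O3-C4 rises to a double bond and C4-O7 drops to a single bond.

What would one expect from these structures alone? The forecaster reasoned that S1 should be a strongly nucleophilic center and that O9 should be electrophilic, with a weak bond to O3. It expected the attack of S1 on O9 to drive the electron flow, and it expected H9 to stay on O9 up to the saddle point. The forecaster concluded that S1-O9 should change before H9-O7. It pictured a path in two stages through one transition state, with the transfer of H9 to O7 finishing beyond the saddle point. The forecaster judged that a strongly exothermic step with a good nucleophile should have an early transition state. It guessed a value for the barrier above the complex of the two partners.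

Now we leave the drawing and walk the path. What follows is electronic energy at B3LYP-D3(BJ)/def2-SVP in the gas phase wherever nothing else is named, with each barrier counted from the complex of the two partners. Bond orders are Wiberg bond orders in the IAO basis. We put S1-O9 and O9-O3 on the board: 26% into the stretch of the path in which the bonds change, the electronic energy at B3LYP-D3(BJ)/def2-SVP in the gas phase stands at 11.8 kcal/mol above the complex of the two partners; S1-O9 is 2.29 Å long (bond order 0.29), H9-O7 is 1.70 Å long (0.12), O9-H9 is 1.00 Å long (0.74), O9-O3 is 1.69 Å long (0.66).

Where does the transition state lie? The transition state lies at 44% of the stretch of the path in which the bonds change. The climb to that saddle point comes out as a barrier of 13.2 kcal/mol in electronic energy above the complex of the two partners at B3LYP-D3(BJ)/def2-SVP in the gas phase. Beside it we write a barrier of 20.4 kcal/mol in electronic energy above the complex of the two partners at ωB97M-V/def2-TZVP//B3LYP-D3(BJ)/def2-SVP in the gas phase. For the height, the blind forecast of 12.0 kcal/mol for the barrier in electronic energy above the complex of the two partners at B3LYP-D3(BJ)/def2-SVP in the gas phase lies 1.2 kcal/mol under the calculated value and counts as a hit. As for the place of the saddle point on the path, the blind forecast that the transition state would be early holds: judged by how far the bond changes have come, the transition state is early.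

Do S1-O9 and H9-O7 change together or one after the other? The forecast that S1-O9 would change before H9-O7 along the path holds: along the path H9-O7 lags behind S1-O9. What about O9-H9 and H9-O7? Along the path H9-O7 and O9-H9 change together. And O9-O3 against O9-H9? Along the path O9-O3 changes before O9-H9. On the shape of the whole path, the blind forecast that the path would run in two stages does not hold: the path runs in one stage.

We return to S1-O9 and O9-O3: 50% into the stretch of the path in which the bonds change, the electronic energy at B3LYP-D3(BJ)/def2-SVP in the gas phase stands at 13.0 kcal/mol above the complex of the two partners; S1-O9 is 2.05 Å long (bond order 0.53), H9-O7 is 1.64 Å long (0.15), O9-H9 is 1.01 Å long (0.71), O9-O3 is 1.91 Å long (0.41). The point at 50% of that stretch is not the path's end: its energy stands 57.2 kcal/mol above the minimum at the product end of the path. The calculation gives a reaction energy of -44.2 kcal/mol in electronic energy between the minima at the two ends of the path at B3LYP-D3(BJ)/def2-SVP in the gas phase. The def2-SVP basis is too small for the bonds of oxidised sulfur. B3LYP-D3(BJ)/def2-SVP puts this step's reaction energy too high: on the same geometries ωB97M-V/def2-TZVP gives -54.2 kcal/mol.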